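Take the reaction as drawn and read off the groups at its reacting atoms: `C=CC[N+:4](=[CH2:2])[O-:8].NC(=O)[CH:3]=[CH2:5]>>C=CC[N:4]1[CH2:2][C@H:3](C(N)=O)[CH2:5][O:8]1`. The step drawn here, read from left to right, is a 1,3-dipolar cycloaddition of a nitrone to an alkene.

What do you see on the left? The molecule `C=CC[N+:4](=[CH2:2])[O-:8]` is the nitrone. Its nitrogen, N4, carries an allyl group, a double bond to the methylene carbon C2, and the oxygen O8. As drawn, N4 bears the formal plus charge and O8 the formal minus charge. C2 has two hydrogens and is bonded to no other heavy atom. The other molecule, `[CH2:5]=[CH:3]C(N)=O`, is the alkene. C3 carries one hydrogen and a primary amide group, attached through the amide's carbonyl carbon, and C5 is a bare methylene end.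

What about the second carbon-carbon double bond, the one in the allyl group? It stands outside the change: it is drawn unchanged on the right, and none of its atoms is labelled.

Which bonds change, then? Two bonds form between the molecules. C2-C3 forms, linking the nitrone's methylene carbon to the alkene carbon that bears the amide group. O8-C5 forms, linking the nitrone's oxygen to the alkene's methylene end. C2-N4 drops to a single bond, and C3-C5 drops to a single bond. N4-O8 is drawn single on both sides of the arrow.

What is new on the right? A ring of five atoms, closed by the two new bonds, and the formal charges are gone. N4 is now a neutral ring nitrogen bearing the allyl group, and C3 is a stereocentre bearing the amide group.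

Electronic energies in the gas phase, barriers from the complex of the two partners; both levels on geometries from B3LYP-D3(BJ)/def2-SVP. A complex of the two molecules lies 11.3 kcal/mol below them at B3LYP-D3(BJ)/def2-SVP, and the saddle point 1.1 kcal/mol below them: counted from the separated molecules the barrier would be negative, so the barriers here count from the complex. The depth of the complex is no sharp number here: in a double-zeta basis close partners borrow each other's basis functions, and that lowers both the complex and the transition state by a few kcal/mol against the separated molecules. This step's barrier reads 10.2 kcal/mol at B3LYP-D3(BJ)/def2-SVP and 12.6 kcal/mol at B3LYP-D3(BJ)/def2-TZVP, a move by +2.4 kcal/mol. For that change the class's median is +2.5 kcal/mol over 386 steps computed alike; eight of ten lie between +1.7 kcal/mol and +3.1 kcal/mol; this step lies inside that span. What to allow for on a next step of this class computed alike: 0.8 kcal/mol around the barrier at B3LYP-D3(BJ)/def2-SVP with the class's median added, as in eight of ten or more of these steps. For this step too the sum came within the allowance: 12.7 kcal/mol, 0.1 kcal/mol from its barrier at B3LYP-D3(BJ)/def2-TZVP; with nothing added the two barriers lie 2.4 kcal/mol apart; this step is itself among the 386 steps counted.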